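Look at the groups around the reacting atoms in `Cc1cccc([C:9]#[N+:8][S-:2])c1.C[C:5]#[CH:1]>>Cc1cccc(-[c:9]2[n:8][s:2][cH:1][c:5]2C)c1`. What sits on C9? A benzene ring, and that ring carries a methyl group meta to C9. C9 is triply bonded to N8, and N8 is singly bonded to S2, the end atom of the chain. Which formal charges do you see there? A plus on N8 and a minus on S2. S2 carries no substituent at all. Now turn to the second partner, propyne. C5 carries the methyl group, C1 carries a hydrogen, and the two are joined by a triple bond.

How do the two partners meet? Read it off the product. C9 is now bonded to C5, and S2 is now bonded to C1. You can see what that does to the groups: the carbon with the methyl group stands next to the carbon with the benzene ring, and the carbon with the hydrogen stands next to the sulfur. Two new bonds form in this step, and no bond breaks. How large is the ring in the product as drawn? It is five-membered, an isothiazole. Walk round it with me: C9, N8, S2, C1, C5, and back to C9. Where are the formal charges now? The product as drawn has none. The nitrogen and the sulfur stay bonded to each other, and the benzene ring stays on C9.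

So two molecules become one ring in a single step, through one saddle point. How high does that saddle point stand?

No structure was relaxed in a solvent: each number there rests on single points at the gas-phase geometries and is set against the gas phase; energies are electronic, at B3LYP-D3(BJ)/def2-SVP, the barrier counted from the complex of the two partners; 0.5 kcal/mol or less counts as about the same. In the calculation, this step has a barrier of 16.6 kcal/mol in the gas phase. In the conductor-like model acetonitrile raises the barrier by 1.2 kcal/mol and toluene raises it by 0.6 kcal/mol. In SMD acetonitrile raises the barrier by 1.4 kcal/mol and toluene raises it by 1.0 kcal/mol. The conductor-like model and SMD lie within 0.5 kcal/mol of each other in the barrier, for each solvent. The charges are IAO charges. The labelled atoms are, as drawn, the ring-bearing carbon C9, the nitrogen N8 and the sulfur S2 of the one partner and the two triple-bonded carbons C5 and C1 of the other; C9-C5 forms, S2-C1 forms, C9-N8 drops to a double bond and C5-C1 drops to a double bond. Signs aside, the labelled atoms bear about as much charge at the transition state as at the reactant end of the path. Take 100 steps computed alike whose labelled atoms bear about as much charge, signs aside, at the transition state: acetonitrile in the conductor-like model lowers the barrier in 48 of them, leaves it about the same in 35 and raises it in 17; this step is among the 17 with the higher barrier; in SMD acetonitrile raises this step's barrier.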